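`O=[S:7]1(=O)[CH2:1][CH:4]=[CH:5][C@H:2]1Oc1ccccc1`

The bonds at stake are C1-S7 and C2-S7, in `O=[S:7]1(=O)[CH2:1][CH:4]=[CH:5][C@H:2]1Oc1ccccc1>>O=[S:7]=O.c1ccc(O/[CH:2]=[CH:5]/[CH:4]=[CH2:1])cc1`.

As drawn, from left to right, this step is a cheletropic loss of sulfur dioxide from a 3-sulfolene to a diene.

What is the molecule on the left? It is a five-membered ring of S7, C1, C4, C5 and C2. S7 carries two oxo oxygens and is bonded to both C1 and C2. C1 is a methylene carbon. C4 and C5 are joined by the ring's double bond. C2 bears one hydrogen and a phenoxy group, attached through its oxygen, and it is the one stereocentre drawn.

What stands on the right? There are two separate molecules: sulfur dioxide, which holds S7 and its two oxygens, and an open chain of four carbons in the order C1, C4, C5, C2, with the phenoxy group on the end atom C2.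

Which bonds are gone, and which are new? C1-S7 breaks and C2-S7 breaks, which opens the ring. No two atoms that were apart become bonded. C1-C4 rises to a double bond, C5-C2 rises to a double bond, and C4-C5 drops to a single bond.

What stands at the reacting atoms on the right? C1 is now a terminal methylene. C2 is no longer a stereocentre: it holds its hydrogen and the phenoxy oxygen, and its double bond to C5 is drawn trans, with that oxygen and C4 on opposite sides.

Each reaction energy is taken between the separate, relaxed molecules of the two sides; the geometries come from B3LYP-D3(BJ)/def2-SVP and stay the same at both levels; electronic energies in the gas phase are used throughout. At B3LYP-D3(BJ)/def2-SVP this step's reaction energy is 3.5 kcal/mol; at B3LYP-D3(BJ)/def2-TZVP it is 6.9 kcal/mol: a shift of +3.4 kcal/mol. For this class (493 counted steps), shifts run from +2.3 kcal/mol to +5.6 kcal/mol in eight cases of ten, with a median of +4.1 kcal/mol; among those counted, this step lies inside that span. With a further step of this class in hand, add 4.1 kcal/mol to the value at B3LYP-D3(BJ)/def2-SVP, and the result estimates that step's reaction energy at B3LYP-D3(BJ)/def2-TZVP, with a margin of 1.8 kcal/mol, as far as that span reaches from the median; the margin is on the shift between the two levels alone, not on how accurate either level is. For this step the rule yields 3.5 kcal/mol plus 4.1 kcal/mol, that is 7.6 kcal/mol; the calculation at B3LYP-D3(BJ)/def2-TZVP has 6.9 kcal/mol, 0.7 kcal/mol away, inside the margin.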